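`COC(OC)[C@:7]1([O:5][C:8](SC)=[S:1])CC[CH2:4]1`

The substrate is built on a cyclobutane ring, a ring of four carbons as drawn. One ring carbon, C7, carries two substituents: a dimethoxymethyl group, and O5, which links it to C8. C8 is a thiocarbonyl carbon, double-bonded to S1 and also bearing a methylthio group. Next to C7 in the ring stands C4, a methylene carbon, and one of its hydrogens is H4. The reaction as drawn is `COC(OC)[C@:7]1([O:5][C:8](SC)=[S:1])CC[CH2:4]1>>COC(OC)[C:7]1=[CH:4]CC1.CS[C:8](=[O:5])[SH:1]`. As drawn, from left to right, this step is a Chugaev elimination. Reading the two sides against each other, H4-S1 forms, H4-C4 breaks and C7-O5 breaks, while C4-C7 rises to a double bond, O5-C8 rises to a double bond and C8-S1 drops to a single bond. The four-carbon ring survives on the right-hand side, with the dimethoxymethyl group still on C7. The small second product holds the former H4 on S1 and keeps the methylthio group on C8.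

The saddle point and the minima on both sides were optimised at B3LYP-D3(BJ)/def2-SVP. At that saddle point, the reacting atoms H4, S1, C8, O5, C7 and C4 form a ring of six atoms. How high does this saddle point stand, what separates the two sides in energy, and how far do those numbers differ from level to level? Unless something else is named, an energy here is an electronic energy at B3LYP-D3(BJ)/def2-SVP in the gas phase and a barrier is counted from the reactant at its lowest located minimum. For the step as drawn, the calculation gives a 34.6 kcal/mol barrier above the reactant at its lowest located minimum, in electronic energy at B3LYP-D3(BJ)/def2-SVP in the gas phase. Beside that barrier stands a 20.7 kcal/mol reaction energy between the separate, relaxed molecules of the two sides, in electronic energy at B3LYP-D3(BJ)/def2-SVP in the gas phase.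

The other levels are single points on these same geometries, and B3LYP/def2-SVP comes next. This single point yields a 34.6 kcal/mol barrier above the reactant at its lowest located minimum, in electronic energy at B3LYP/def2-SVP//B3LYP-D3(BJ)/def2-SVP in the gas phase. For the two sides, the same geometries carry an 11.2 kcal/mol reaction energy between the separate, relaxed molecules of the two sides, in electronic energy at B3LYP/def2-SVP//B3LYP-D3(BJ)/def2-SVP in the gas phase. What does the dispersion term do to the barrier? At B3LYP-D3(BJ)/def2-SVP, in electronic energy, the D3(BJ) dispersion term moves the barrier, counted from the reactant at its lowest located minimum, by 0.0 kcal/mol: the two values count as about the same.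

The remaining single point brings in another functional and another basis set at once, ωB97X-D/def2-TZVP. Here the saddle point comes out with a 39.3 kcal/mol barrier above the reactant at its lowest located minimum, in electronic energy at ωB97X-D/def2-TZVP//B3LYP-D3(BJ)/def2-SVP in the gas phase. The two sides stand apart by a 15.1 kcal/mol reaction energy between the separate, relaxed molecules of the two sides, in electronic energy at ωB97X-D/def2-TZVP//B3LYP-D3(BJ)/def2-SVP in the gas phase. What is the shift against the geometry's own level? From B3LYP-D3(BJ)/def2-SVP to ωB97X-D/def2-TZVP//B3LYP-D3(BJ)/def2-SVP the barrier, counted from the reactant at its lowest located minimum, rises by 4.7 kcal/mol; both barriers are in electronic energy in the gas phase.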